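Start with what sits around the reacting atoms in the reactant, `C/[N:5]=[N+:9](/[O-:8])[CH2:3]C`. N9 is the nitrogen with the formal positive charge. It holds three things: the oxide oxygen O8 with its formal negative charge, the methylene carbon C3 of the ethyl group, and a double bond to N5. N5 in turn holds a methyl group. The carbon that changes place is C3, and it has two neighbours of N9 to choose between.

That is the fork. In channel 2, `C/[N:5]=[N+:9](/[O-:8])[CH2:3]C>>C/[N:5]=[N:9]/[O:8][CH2:3]C`, C3-N9 breaks and C3-O8 forms, which puts the ethyl group on oxygen and gives `CCO/N=N/C`. In channel 1, `C/[N:5]=[N+:9](/[O-])[CH2:3]C>>C[N:5]([N:9]=O)[CH2:3]C`, C3-N9 breaks as well, but here C3-N5 forms and N5-N9 drops to a single bond, and the product is `C[CH2:3][N:5](C)[N:9]=O`, with ethyl and methyl on one nitrogen and the oxygen drawn doubly bonded to N9. In both channels the reacting atoms form a ring of three atoms at the transition state.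

The forecaster reasoned that the migrating carbon would be short of electrons at the saddle point, so the receiving atom should help by donating. The forecaster thought that the oxide oxygen would be the richer site, which should speak for channel 2. It reasoned, however, that the product with the ethyl group on oxygen would keep a weak nitrogen-oxygen single bond and should gain only some stability. The forecaster argued that the other product would be much more stable, with a strong nitrogen-oxygen double bond. It thought that a saddle point with part of that double bond in place should be lowered in energy. The forecaster expected that channel 1 would have the lower barrier.

Before any energy, the convention: barriers are counted from the reactant as the data set optimised it on its own; unless something else is named they are given in electronic energy, in the gas phase, at B3LYP-D3/TZVP. The energies are the RGD1 data set's own, at B3LYP-D3/TZVP; the set assigned each saddle point to its reaction with a trained classifier and reports no path followed from any of them at a DFT level; bond orders and charges are ours, at B3LYP-D3(BJ)/def2-SVP on the data set's geometries. On the two barriers, the blind forecast that channel 1 would have the lower barrier does not hold: the barrier in electronic energy at B3LYP-D3/TZVP in the gas phase (above the reactant as the data set optimised it on its own) on channel 1, 57.6 kcal/mol, and that on channel 2, 58.5 kcal/mol, are about the same. As for the gap, the barrier in electronic energy at B3LYP-D3/TZVP in the gas phase (above the reactant as the data set optimised it on its own) of channel 2 and that of channel 1 lie 0.9 kcal/mol apart, which counts as about the same. For anyone planning around this fork, channel 1 and channel 2 lie too close to name a winner.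

The products are a separate matter: the reaction energy in electronic energy at B3LYP-D3/TZVP in the gas phase (between the molecules of the two sides, each as the data set optimised it on its own) on channel 1, -16.2 kcal/mol, is lower than that on channel 2, -8.9 kcal/mol.

Now the two saddle points themselves. A word on the quantities used: charges are IAO charges and bond orders are Wiberg bond orders in the IAO basis, at B3LYP-D3(BJ)/def2-SVP on the data set's geometries. In terms of position, the transition state is central in both channels. In the three-membered ring with oxygen, C3-N9 is further along than C3-O8 at the transition state of channel 2. In the ring with the second nitrogen, at the transition state of channel 1, C3-N9 is further along than C3-N5. Side by side, the two channels are about the same in the mean share of their change in bond order that the two forming and breaking bonds have made and the synchronicity, all at the transition state.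

What does differ is how the charge is spread over the three ring atoms. The calculation finds N9 with a charge of 0.13 e at the transition state of channel 2, C3 with a charge of -0.03 e and O8 with a charge of -0.45 e. The other ring has N9 with a charge of 0.16 e at the transition state of channel 1, C3 with a charge of -0.13 e and N5 with a charge of -0.20 e.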